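`CC(=O)[C:6]#[N+:8][N-:2]C.C[C:9](C)=[CH2:1]`

The ring in which the bonds change at the saddle point has five atoms, C6, N8, N2, C1 and C9, all of them labelled in the reaction as drawn: `CC(=O)[C:6]#[N+:8][N-:2]C.C[C:9](C)=[CH2:1]>>CC(=O)[C:6]1=[N:8][N:2](C)[CH2:1][C:9]1(C)C`. As drawn, from left to right, this step is a 1,3-dipolar cycloaddition of a nitrile imine to an alkene.

What can be read off the structures? C6 carries the acetyl group and is joined to N8 by a triple bond. N8 bears the formal positive charge and is joined to N2, which bears the formal negative charge and a methyl group. In the alkene, C9 carries two methyl groups and is joined by a double bond to the methylene end, C1. Two bonds form: C6-C9 and N2-C1. C9-C1 drops to a single bond. C6-N8, drawn triple on the left, is drawn double on the right.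

The saddle point and the minima on both sides were optimised at B3LYP-D3(BJ)/def2-SVP, and every other level here is a single point on those structures. What has to be known? How high is the barrier at each level, what is the reaction energy at each, and how large is each shift?

Unless something else is named, an energy here is an electronic energy at B3LYP-D3(BJ)/def2-SVP in the gas phase and a barrier is counted from the separated molecules. The level that found the saddle point yields a barrier of 4.6 kcal/mol at B3LYP-D3(BJ)/def2-SVP in the gas phase, in electronic energy, above the separated molecules. Its functional, paired with the other basis set, yields a barrier of 3.8 kcal/mol at B3LYP-D3(BJ)/6-31G(d)//B3LYP-D3(BJ)/def2-SVP in the gas phase, in electronic energy, above the separated molecules. The next two levels share a second functional. One of them brings a barrier of 4.8 kcal/mol at PBE0-D3(BJ)/def2-SVP//B3LYP-D3(BJ)/def2-SVP in the gas phase, in electronic energy, above the separated molecules. Its partner brings a barrier of 8.2 kcal/mol at PBE0-D3(BJ)/def2-TZVP//B3LYP-D3(BJ)/def2-SVP in the gas phase, in electronic energy, above the separated molecules. The last two levels share a third functional. The calculation there has a barrier of 9.6 kcal/mol at M06-2X/6-311+G(d,p)//B3LYP-D3(BJ)/def2-SVP in the gas phase, in electronic energy, above the separated molecules. The remaining single point has a barrier of 12.1 kcal/mol at M06-2X/def2-TZVP//B3LYP-D3(BJ)/def2-SVP in the gas phase, in electronic energy, above the separated molecules.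

Now the reaction energies, in the same order. The step carries a reaction energy of -67.8 kcal/mol at B3LYP-D3(BJ)/def2-SVP in the gas phase, in electronic energy, between the separate, relaxed molecules of the two sides. Next comes a reaction energy of -67.9 kcal/mol at B3LYP-D3(BJ)/6-31G(d)//B3LYP-D3(BJ)/def2-SVP in the gas phase, in electronic energy, between the separate, relaxed molecules of the two sides. The second functional brings a reaction energy of -76.9 kcal/mol at PBE0-D3(BJ)/def2-SVP//B3LYP-D3(BJ)/def2-SVP in the gas phase, in electronic energy, between the separate, relaxed molecules of the two sides. Its partner level brings a reaction energy of -69.8 kcal/mol at PBE0-D3(BJ)/def2-TZVP//B3LYP-D3(BJ)/def2-SVP in the gas phase, in electronic energy, between the separate, relaxed molecules of the two sides. The third functional brings a reaction energy of -71.7 kcal/mol at M06-2X/6-311+G(d,p)//B3LYP-D3(BJ)/def2-SVP in the gas phase, in electronic energy, between the separate, relaxed molecules of the two sides. The final entry is a reaction energy of -67.9 kcal/mol at M06-2X/def2-TZVP//B3LYP-D3(BJ)/def2-SVP in the gas phase, in electronic energy, between the separate, relaxed molecules of the two sides.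

A sceptic still wants each barrier held against the level that found the structures. Does the other basis set on the first functional shift the barrier? Set against B3LYP-D3(BJ)/def2-SVP, B3LYP-D3(BJ)/6-31G(d)//B3LYP-D3(BJ)/def2-SVP moves the barrier, counted from the separated molecules, by 0.8 kcal/mol: the two values count as about the same; both barriers are in electronic energy in the gas phase. What of the second functional, taken one level at a time? Set against B3LYP-D3(BJ)/def2-SVP, PBE0-D3(BJ)/def2-SVP//B3LYP-D3(BJ)/def2-SVP moves the barrier, counted from the separated molecules, by 0.2 kcal/mol: the two values count as about the same; both barriers are in electronic energy in the gas phase. Set against B3LYP-D3(BJ)/def2-SVP, PBE0-D3(BJ)/def2-TZVP//B3LYP-D3(BJ)/def2-SVP raises the barrier, counted from the separated molecules, by 3.6 kcal/mol; both barriers are in electronic energy in the gas phase. And the third functional, in the same way? Set against B3LYP-D3(BJ)/def2-SVP, M06-2X/6-311+G(d,p)//B3LYP-D3(BJ)/def2-SVP raises the barrier, counted from the separated molecules, by 5.0 kcal/mol; both barriers are in electronic energy in the gas phase. Set against B3LYP-D3(BJ)/def2-SVP, M06-2X/def2-TZVP//B3LYP-D3(BJ)/def2-SVP raises the barrier, counted from the separated molecules, by 7.5 kcal/mol; both barriers are in electronic energy in the gas phase.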